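Let us start with the bonds, and you can follow them on the labelled reaction `CC(=O)[C:2]#[N+:5][O-:1].C1CC([CH:7]=[CH2:8])C1>>CC(=O)[C:2]1=[N:5][O:1][C@H:7](C2CCC2)[CH2:8]1`. Two new bonds are needed: C2-C8 forms, and O1-C7 forms. Nothing is broken outright. Look next at what is drawn between the reacting atoms already. C2-N5 is drawn triple in `CC(=O)[C:2]#[N+:5][O-:1]` and drops to a double bond in the product. C8-C7 is the vinyl double bond of `C1CC([CH:7]=[CH2:8])C1` and drops to a single bond. What carries what? C2 bears the acetyl group, C7 bears the cyclobutyl ring, and C8 is the methylene end of the alkene. The oxygen O1 therefore ends up on the substituted carbon, and the product `CC(=O)C1=NO[C@H](C2CCC2)C1` holds a new ring of five atoms as drawn. At the saddle point the reacting atoms form a ring of five atoms as well.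

Where do the geometries come from? The saddle point and the minima on both sides were optimised at B3LYP-D3(BJ)/def2-SVP in the gas phase; every other level here is a single point on those structures. Now you need an energy, and with it a convention: unless something else is named, an energy here is an electronic energy at B3LYP-D3(BJ)/def2-SVP in the gas phase, and a barrier is counted from the separated molecules.

How high is the barrier at the geometry's own level? The calculation gives a barrier of 3.7 kcal/mol in electronic energy above the separated molecules at B3LYP-D3(BJ)/def2-SVP in the gas phase. What number do you get from the other levels on the same structures? Take them by name, one after another. The first of them yields a barrier of 10.0 kcal/mol in electronic energy above the separated molecules at B3LYP/def2-SVP//B3LYP-D3(BJ)/def2-SVP in the gas phase. Then comes a barrier of 6.8 kcal/mol in electronic energy above the separated molecules at M06-2X/6-31G(d)//B3LYP-D3(BJ)/def2-SVP in the gas phase. The next single points return a barrier of 4.3 kcal/mol in electronic energy above the separated molecules at PBE0-D3(BJ)/def2-SVP//B3LYP-D3(BJ)/def2-SVP in the gas phase. From the final level in the row you obtain a barrier of 9.9 kcal/mol in electronic energy above the separated molecules at ωB97X-D/def2-TZVP//B3LYP-D3(BJ)/def2-SVP in the gas phase.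

And the reaction energy? At the geometry's own level the step has a reaction energy of -51.1 kcal/mol in electronic energy between the separate, relaxed molecules of the two sides at B3LYP-D3(BJ)/def2-SVP in the gas phase. In the same order of levels, you then find a reaction energy of -44.3 kcal/mol in electronic energy between the separate, relaxed molecules of the two sides at B3LYP/def2-SVP//B3LYP-D3(BJ)/def2-SVP in the gas phase. After it stands a reaction energy of -61.9 kcal/mol in electronic energy between the separate, relaxed molecules of the two sides at M06-2X/6-31G(d)//B3LYP-D3(BJ)/def2-SVP in the gas phase. The computed value that comes next is a reaction energy of -57.9 kcal/mol in electronic energy between the separate, relaxed molecules of the two sides at PBE0-D3(BJ)/def2-SVP//B3LYP-D3(BJ)/def2-SVP in the gas phase. The row closes with a reaction energy of -53.1 kcal/mol in electronic energy between the separate, relaxed molecules of the two sides at ωB97X-D/def2-TZVP//B3LYP-D3(BJ)/def2-SVP in the gas phase.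

Which way, and by how much, does each level differ from the geometry's own in the barrier? Keep the order once again. In electronic energy in the gas phase, the change from B3LYP-D3(BJ)/def2-SVP to B3LYP/def2-SVP//B3LYP-D3(BJ)/def2-SVP raises the barrier, counted from the separated molecules, by 6.3 kcal/mol. In electronic energy in the gas phase, the change from B3LYP-D3(BJ)/def2-SVP to M06-2X/6-31G(d)//B3LYP-D3(BJ)/def2-SVP raises the barrier, counted from the separated molecules, by 3.0 kcal/mol. In electronic energy in the gas phase, the change from B3LYP-D3(BJ)/def2-SVP to PBE0-D3(BJ)/def2-SVP//B3LYP-D3(BJ)/def2-SVP moves the barrier, counted from the separated molecules, by 0.6 kcal/mol, which counts as about the same. In electronic energy in the gas phase, the change from B3LYP-D3(BJ)/def2-SVP to ωB97X-D/def2-TZVP//B3LYP-D3(BJ)/def2-SVP raises the barrier, counted from the separated molecules, by 6.2 kcal/mol.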